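`C/[N:6]=[N+:2](\C)[N-:9]c1cccc(F)c1.Cl[C:5]#[CH:8]`

Let us start with the ring in which the bonds change, and draw it on the board: five atoms, N6, N2 and N9 from one partner, C5 and C8 from the other. Here is the whole step as we write it: `C/[N:6]=[N+:2](\C)[N-:9]c1cccc(F)c1.Cl[C:5]#[CH:8]>>C[N:6]1[N:2](C)[N:9](c2cccc(F)c2)[C:5](Cl)=[CH:8]1`. The step drawn here, read from left to right, is a 1,3-dipolar cycloaddition of an azimine to an alkyne.

We take the left-hand molecule atom by atom. N6 carries a methyl group and is double-bonded to N2. N2 carries the second methyl group and the formal positive charge. N9 is joined to N2 by a single bond, holds the formal negative charge and carries the fluorophenyl ring. So the three nitrogens lie in a chain with N2 in the middle, and N6 and N9 are its two ends. The other molecule is small: C5 carries the chlorine, C8 carries a hydrogen, and a triple bond joins them.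

Now we read across the arrow. Two bonds form: N6-C8 closes one side of the ring, N9-C5 closes the other. N6-N2 drops to a single bond, and C8-C5, triple on the left, stands as a double bond in the ring on the right. In that ring the chlorine on C5 sits beside N9 with its fluorophenyl ring, and the hydrogen on C8 sits beside N6. Both methyl groups stay on their nitrogens.

Two conventions go up on the board now. Energies are given in electronic energy at B3LYP-D3(BJ)/def2-SVP in the gas phase, unless something else is named, and a barrier is counted from the complex of the two partners. The bond orders are of Wiberg's kind, in the IAO basis.

We follow the path from the reactant end, with one finger on N6 and C8 and another on N9 and C5. At 26% of the stretch of the path in which the bonds change the electronic energy at B3LYP-D3(BJ)/def2-SVP in the gas phase is 16.4 kcal/mol above the complex of the two partners, with N6-C8 at 2.17 Å (bond order 0.25), N9-C5 at 2.44 Å (0.15). Where does the transition state lie? The transition state comes at 37% of the stretch of the path in which the bonds change. How much of the change in bond order have the two new bonds made there? The two forming bonds have made 29% of their change in bond order at the transition state, on average: by that measure (under 40% early, over 60% late) it is early; where it lies on the way, in per cent of the stretch, is another measure. How high is that saddle point? The calculation has a barrier in electronic energy above the complex of the two partners at B3LYP-D3(BJ)/def2-SVP in the gas phase that comes to 17.7 kcal/mol. Beside it stands a barrier in electronic energy above the complex of the two partners at ωB97M-V/def2-TZVP//B3LYP-D3(BJ)/def2-SVP in the gas phase that comes to 20.2 kcal/mol. Along the path the bonds change in one stage.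

We move past the saddle point and come back to the same four atoms, N6, C8, N9 and C5. At 98% of the stretch of the path in which the bonds change the electronic energy at B3LYP-D3(BJ)/def2-SVP in the gas phase is 35.3 kcal/mol below the complex of the two partners, with N6-C8 at 1.43 Å (bond order 1.08), N9-C5 at 1.57 Å (0.91). At 98% of that stretch the path is not yet at its end: the energy there lies 11.7 kcal/mol above the minimum at the product end of the path. For the step as a whole the calculation gives a reaction energy of -47.0 kcal/mol in electronic energy between the minima at the two ends of the path at B3LYP-D3(BJ)/def2-SVP in the gas phase.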